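Read the groups off the drawing before anything else: `C[N:8]1[C:1](=O)[CH2:9][C@@:5]1(C)c1ccccc1Cl>>C[N:8]=[C:1]=O.C[C:5](c1ccccc1Cl)=[CH2:9]`. The four-membered ring holds N8, C1, C9 and C5. N8 carries a methyl group. C1 is the carbonyl carbon. C9 is a methylene group with no substituent. C5 carries a methyl group and a phenyl ring with chlorine on the carbon next to the point of attachment.

The step drawn here, read from left to right, is a [2+2] cycloreversion of a beta-lactam to an alkene and an isocyanate.

Two ring bonds have to go: C9-C1 breaks and C5-N8 breaks. C9-C5 rises to a double bond, and N8-C1 rises to a double bond. None of this tells us how the breaking is arranged in time, so what has to be known?

Is there an intermediate between the two breakings? In the calculation the path has a single stage, and the saddle point has a single imaginary frequency of 226i cm-1. Which bond carries the motion in that mode? C9-C1 makes up 65% of the stretching of the two breaking bonds in the imaginary mode, and C5-N8 makes up 35% of the stretching of the two breaking bonds in the imaginary mode.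

Motion in one mode is a separate matter from the sequence of events. By bond order is meant the Wiberg bond order in the IAO basis, by charge the IAO charge, at B3LYP-D3(BJ)/def2-SVP. Which bond goes first? Along the path C5-N8 changes before C9-C1.

That gives an order along the path, and it leaves open how far each bond stands at the saddle point. The ring starts with C9-C1 at 1.53 Å at the reactant end of the path and C5-N8 at 1.49 Å. The optimised saddle point has lengths of 1.69 Å for C9-C1 and 2.50 Å for C5-N8 at the transition state.

Lengths of two different bonds are hard to compare directly, so what do the bond orders add? The bond order of C5-N8 at the transition state, 0.17, is smaller than that of C9-C1, 0.66. Counted as progress, C5-N8 stands at 82% of its change in bond order at the transition state, and C9-C1 stands at 29% of its change in bond order.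

Where does that leave the saddle point between the two ends? On average the two breaking bonds stand at 56% of their change in bond order, and this is a central transition state.

Does charge move as the nitrogen leaves C5? The calculation places -0.20 e on N8 at the reactant end of the path and -0.42 e on N8 at the transition state. Across the same bond, the comparison reads 0.14 e on C5 at the reactant end of the path and 0.19 e on C5 at the transition state.

Only the height of the climb remains to be asked. Here the level is ωB97M-V/def2-TZVP//B3LYP-D3(BJ)/def2-SVP in the gas phase, energies are told in free energy (low modes after Grimme, 1 M) and a barrier is measured from the minimum at the reactant end of the path, save where something else is named. The saddle point stands at a barrier of 47.5 kcal/mol in free energy (low modes after Grimme, 1 M) above the minimum at the reactant end of the path at ωB97M-V/def2-TZVP//B3LYP-D3(BJ)/def2-SVP in the gas phase.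

Does a surrounding medium matter to that height? Going from the gas phase to a conductor-like polarizable continuum model of acetonitrile at B3LYP-D3(BJ)/def2-SVP, in electronic energy, lowers the barrier, counted from the reactant at its lowest located minimum, by 2.8 kcal/mol.

And where does the step end? It closes with a reaction energy that comes to 3.9 kcal/mol in free energy (low modes after Grimme, 1 M) between the minima at the two ends of the path at ωB97M-V/def2-TZVP//B3LYP-D3(BJ)/def2-SVP in the gas phase.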